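`C[C:6]1=[C:11](Oc2ccccc2)[CH2:5][CH:9]=[CH:7][CH2:1]1>>C[c:6]1[c:11](Oc2ccccc2)[cH:5][cH:9][cH:7][cH:1]1.[H][H]`

`C[C:6]1=[C:11](c2ccc([N+](=O)[O-])cc2)[CH2:5][CH:9]=[CH:7][CH2:1]1>>C[c:6]1[c:11](-c2ccc([N+](=O)[O-])cc2)[cH:5][cH:9][cH:7][cH:1]1.[H][H]`

Each of the two reactions drawn here, read from left to right, is a loss of dihydrogen from a cyclohexa-1,4-diene to an arene.

In both the phenoxy member and the 4-nitrophenyl member, the reacting core is a six-membered carbon ring. C5 and C1 are its two methylene carbons, and they stand opposite each other across the ring. C9 and C7 form one ring double bond, each carrying one hydrogen, and C6 and C11 form the other. C6 bears a methyl group. The new bond is H5-H1, which joins one hydrogen from each methylene carbon: the H5-C5 bond breaks at one end of the ring and the C1-H1 bond breaks at the other. C11-C6 and C7-C9, drawn double in the diene, and C5-C11, C5-C9, C6-C1 and C1-C7, drawn single, become bonds of the arene ring.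

The one group that is changed sits on C11. In the phenoxy member, an oxygen atom links C11 to an unsubstituted phenyl ring. In the 4-nitrophenyl member, C11 is bonded directly to a benzene ring that has a nitro group on the carbon opposite the point of attachment. C11 bears no hydrogen that leaves. It is next to C5, which loses H5, and two bonds from C1 by way of C6. The phenoxy member gives dihydrogen and a diaryl ether, with the methyl group on the ring carbon next to the one bearing oxygen. The 4-nitrophenyl member gives dihydrogen and a biaryl, with the methyl group on the ring carbon next to the one bearing the nitrophenyl ring.

A barrier means, for both members, the height above the reactant at its lowest located minimum; each structure is the one optimised in the gas phase, and the solvent model is laid on it by a single point; the kind of energy and the level stay the same throughout: electronic energy, at B3LYP-D3(BJ)/def2-SVP; which barrier is the lower is said only for gaps over 1.0 kcal/mol.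

In the gas phase the barrier is 48.3 kcal/mol for the phenoxy member and 45.6 kcal/mol for the 4-nitrophenyl member; the 4-nitrophenyl member's is the lower by 2.7 kcal/mol.

The phenoxy member comes to a barrier of 48.3 kcal/mol in a conductor-like polarizable continuum model of toluene, the 4-nitrophenyl member to one of 45.4 kcal/mol; the 4-nitrophenyl member's is the lower by 2.9 kcal/mol.

The phenoxy member's barrier moves by 0.0 kcal/mol from the gas phase to the conductor-like model of toluene, the 4-nitrophenyl member's by -0.2 kcal/mol; the gap between the two, counted as the 4-nitrophenyl member's barrier less the phenoxy member's, changes from -2.7 kcal/mol to -2.9 kcal/mol, by 0.2 kcal/mol.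

Across 107 counted pairs of 71 reactions in this class, barriers move by 0.2 kcal/mol in the median, gaps by 0.1 kcal/mol, each taken without its sign; in eight of ten pairs the gap moves by 0.1 kcal/mol at most; where the gap is called in the gas phase, in 45 pairs, the order holds in the conductor-like model of toluene in 44, turns in none and is too close to call in 1; this pair is among those counted.

Turning to a further pair of the class, the gap in the gas phase carries over to the conductor-like model of toluene as it is, within 0.1 kcal/mol in eight cases of ten; a single barrier is another matter: its median move, 0.2 kcal/mol, is at least twice the gap's, 0.1 kcal/mol; how true the continuum model is lies outside these numbers.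

This pair's gap moves by 0.2 kcal/mol, beyond the 0.1 kcal/mol that eight of ten keep; and the order stands: the lower barrier is the 4-nitrophenyl member's in the gas phase and in the conductor-like model of toluene.

How often such an estimate holds was counted on some computed cases of the class; for further cases it may hold less often.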